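On seeing `C/[CH:9]=[CH:6]/[CH2:7][O:8]/[CH:3]=[CH:4]/c1ccc(C(F)(F)F)cc1>>C[C@H:9]([CH:6]=[CH2:7])[C@@H:4](c1ccc(C(F)(F)F)cc1)[CH:3]=[O:8]`, the forecaster thought of six atoms shifting their electrons in one cyclic array. As drawn, from left to right, this step is a Claisen-type [3,3]-sigmatropic rearrangement of an allyl vinyl or allyl aryl ether, sulfide or amine. The drawing shows the ring bearing the trifluoromethyl group on C4, the methyl group on C9, and the chain C9, C6, C7 tied to O8. As drawn, C4-C9 forms and O8-C7 breaks, while C3-O8 and C7-C6 rise to double bonds and C4-C3 and C6-C9 drop to single bonds. C3 ends as an aldehyde carbon.

The forecaster expected eclipsing interactions in the boat arrangement of these six atoms. It reasoned that the aryl group and the methyl group would sit close in space there. The forecaster expected the conjugation of the aryl group with the C4-C3 double bond to be partly lost as C4 turned tetrahedral, and that loss should cost energy. The forecaster reasoned that the ring with the trifluoromethyl group could accept the partial charge or radical character developing at C4, and that this would help. The methyl group on C9 should give some stabilization of the allyl fragment, but it should also raise the cost of bringing C4 and C9 together. The forecaster thought that the new carbonyl bond would drive the step. The forecaster judged the barrier by weighing these terms against one another. The forecaster reasoned that the groups on both terminal carbons would keep the forming bond C4-C9 on the long side, and that the breaking bond O8-C7 would be stretched. The forecaster thought that both bonds would have changed to a comparable extent and that the carbonyl would be only partly developed; it concluded that the transition state would be central.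

For the energies, the level is ωB97M-V/def2-TZVP//B3LYP-D3(BJ)/def2-SVP in the gas phase, the energies are given in electronic energy and a barrier is counted from the minimum at the reactant end of the path, unless something else is named. Over the whole step the calculation gives a -13.1 kcal/mol reaction energy at ωB97M-V/def2-TZVP//B3LYP-D3(BJ)/def2-SVP in the gas phase, in electronic energy, between the minima at the two ends of the path. Reaching the saddle point takes a 34.0 kcal/mol barrier at ωB97M-V/def2-TZVP//B3LYP-D3(BJ)/def2-SVP in the gas phase, in electronic energy, above the minimum at the reactant end of the path. The blind forecast of 30.0 kcal/mol for the barrier in electronic energy above the minimum at the reactant end of the path at ωB97M-V/def2-TZVP//B3LYP-D3(BJ)/def2-SVP in the gas phase was 4.0 kcal/mol too low.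

The optimised saddle point has a single imaginary frequency of 303i cm-1. Its geometry shows a C4-C9 distance of 2.52 Å at the transition state. The forecast of 2.35 Å for C4-C9 was 0.17 Å too short. On the breaking side the path starts at an O8-C7 distance of 1.43 Å at the reactant end of the path and passes through an O8-C7 distance of 2.10 Å at the transition state. The forecast of 1.95 Å for O8-C7 was 0.15 Å too short, which counts as a hit.

Now the bonding. Bond orders are Wiberg bond orders in the IAO basis and charges are IAO charges, at B3LYP-D3(BJ)/def2-SVP. The saddle point has C4-C9 with a bond order of 0.24 at the transition state and O8-C7 with a bond order of 0.30. Around C3 stand C3-O8 with a bond order of 1.50 and C4-C3 with a bond order of 1.39. Along the chain stand C7-C6 with a bond order of 1.47 and C6-C9 with a bond order of 1.48. The charge on one atom of the breaking bond runs from -0.31 e on O8 at the reactant end of the path to -0.43 e on O8 at the transition state. Its partner runs from -0.04 e on C7 at the reactant end of the path to -0.14 e on C7 at the transition state.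

How far have the two drawn changes come? C4-C9 stands at 25% of its change in bond order, and O8-C7 stands at 68% of its change in bond order. O8-C7 is further along than C4-C9 at the transition state. The forecaster expected both bonds to have changed to a comparable extent, but their progress is more uneven than that. On average the two forming and breaking bonds stand at 46% of their change in bond order at the transition state. The blind forecast that the transition state would be central holds: the saddle point is central.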